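`FC(F)[C:8](=[CH2:1])[N-:2][N+:9]#[C:7]c1ccccc1>>FC(F)[C:8]1=[N:2][N:9]=[C:7](c2ccccc2)[CH2:1]1`

`CO[C:8](=[CH2:1])[N-:2][N+:9]#[C:7]c1ccccc1>>CO[C:8]1=[N:2][N:9]=[C:7](c2ccccc2)[CH2:1]1`

Taken from left to right as drawn, the one reaction is a 1,5-electrocyclisation of an N-vinyl nitrile imine and so is the other.

The single change between the two structures is the group on C8: a difluoromethyl group in the difluoromethyl member, a methoxy group in the methoxy member. On each left-hand side stands an open chain. C1 is a methylene end, double-bonded to C8; C8 is singly bonded to N2, which carries a negative formal charge; N2 is joined to N9, which carries a positive formal charge; and N9 is triple-bonded to C7, the carbon that bears the phenyl ring. On each right-hand side stands a ring of five atoms, C1, C8, N2, N9 and C7, with no formal charges. In both reactions the new bond is C7-C1, which joins the two ends of the chain and closes the ring. C8-C1 drops to a single bond, N2-C8 rises to a double bond, and C7-N9, triple on the left, is a double bond on the right. The changed group is bonded directly to C8 on both sides, an atom whose bonds change. On the right-hand side C8 is the ring carbon between N2 and C1, and C1 is an end of the new bond.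

Neither the kind of energy nor the level changes: each number is an electronic reaction energy at B3LYP-D3(BJ)/def2-SVP; in the solvent model no structure is relaxed again: reactants and products stand as optimised in the gas phase; lower means further towards the negative; at 1.0 kcal/mol or less apart, two reaction energies are too close to call; for both members the reaction energy is taken between the reactant and the product, each at its lowest located minimum, right-hand side less left-hand side.

In the gas phase the reaction energy of the difluoromethyl member is -38.7 kcal/mol and that of the methoxy member -45.6 kcal/mol: the methoxy member is lower in reaction energy by 6.9 kcal/mol.

In a conductor-like polarizable continuum model of toluene the difluoromethyl member shows a reaction energy of -40.3 kcal/mol, the methoxy member one of -47.1 kcal/mol; the difference comes to 6.8 kcal/mol, and the lower value belongs to the methoxy member.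

The difference, the methoxy member's reaction energy less the difluoromethyl member's, is itself a reaction energy: that of a formal exchange, the methoxy member's reaction run forwards and the difluoromethyl member's run backwards.

The step from the gas phase to the conductor-like model of toluene changes the reaction energy of the difluoromethyl member by -1.6 kcal/mol and that of the methoxy member by -1.5 kcal/mol; that takes the difference from -6.9 kcal/mol to -6.8 kcal/mol: a change of 0.1 kcal/mol.

For this class the count runs over 86 pairs, which draw on 59 reactions: a pair's difference changes by a median of 0.3 kcal/mol, against 1.7 kcal/mol for a reaction energy alone, both as sizes; in eight pairs out of ten the change is 0.5 kcal/mol or less; of 54 pairs with a lower member in the gas phase, that member is still the lower in the conductor-like model of toluene in 49, the other one in none, and the call is too close in 5; that count includes this pair.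

If the pair is a new one of this class, estimate the difference in the conductor-like model of toluene by the one in the gas phase; eight times out of ten the two lie within 0.5 kcal/mol; the ranking is kept in 49 of 54 ranked pairs; single reaction energies are shifted at least twice as much, 1.7 kcal/mol against 0.3 kcal/mol in the median; whether the continuum model is right in itself, these counts do not say.

For this pair the rule is off by 0.1 kcal/mol, a miss within the 0.5 kcal/mol that covers eight pairs in ten; the methoxy member stays the lower member, in the gas phase and in the conductor-like model of toluene.

How often such an estimate holds was counted on some computed cases of the class; for further cases it may hold less often.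

The gas-phase reaction energies are better taken from ωB97M-V/def2-TZVP, which on the same geometries gives -50.5 kcal/mol for the difluoromethyl member and -56.6 kcal/mol for the methoxy member.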